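`C[Si](C)(C)[C:8]1=[CH:5]C[CH:6]=[CH:9]1.FC(F)[CH:1]=[O:3]`

On the diene, the trimethylsilyl group stands on C8, right next to the terminus C5. The other terminus, C6, has C9 beside it, and one methylene links C5 and C6 in the five-membered ring. On the partner, C1 carries the difluoromethyl group and one hydrogen and is double-bonded to O3. Reaction as drawn: `C[Si](C)(C)[C:8]1=[CH:5]C[CH:6]=[CH:9]1.FC(F)[CH:1]=[O:3]>>C[Si](C)(C)[C:8]1=[CH:9][C@H:6]2C[C@@H:5]1[O:3][C@H:1]2C(F)F`. The step drawn here, read from left to right, is a hetero-Diels-Alder reaction of a diene with a heterodienophile. Two bonds form, C6-C1 and C5-O3. C1-O3 drops to a single bond, C8-C5 and C6-C9 drop to single bonds, and C9-C8 rises to a double bond. In the product C5 and C6 are bridged three ways: by the methylene, by O3 and C1, and by C8 and C9.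

The forecaster reasoned that a carbonyl would be a reluctant partner because its pi bond is strong and polarised. One would expect the barrier to lie above that of a comparable carbon-carbon partner with no Lewis acid present. The difluoromethyl group should pull density from C1 and make it a better electrophile toward C6. For the reaction energy, a carbonyl partner should release less than an alkene partner would. It reasoned that the strong carbonyl pi bond would go and that one carbon-oxygen and one carbon-carbon single bond would come in return. The bicyclic product would pay back part of that gain.

What follows is electronic energy at ωB97M-V/def2-TZVP on geometries from B3LYP-D3(BJ)/def2-SVP in the gas phase, with each barrier counted from the separated molecules, wherever nothing else is named. The saddle point stands at an 11.5 kcal/mol barrier in electronic energy above the separated molecules at ωB97M-V/def2-TZVP//B3LYP-D3(BJ)/def2-SVP in the gas phase. The blind forecast of 20.0 kcal/mol for the barrier in electronic energy above the separated molecules at ωB97M-V/def2-TZVP//B3LYP-D3(BJ)/def2-SVP in the gas phase came out 8.5 kcal/mol too high.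

Moving on through the kinds of energy, the same saddle point shows a 13.8 kcal/mol barrier in electronic energy with zero-point energy above the separated molecules at ωB97M-V/def2-TZVP//B3LYP-D3(BJ)/def2-SVP in the gas phase. The enthalpy of activation is the enthalpy of the saddle point minus that of the separated molecules, with vibrational zero-point and thermal terms included. That climb comes to a 12.9 kcal/mol barrier in enthalpy above the separated molecules at ωB97M-V/def2-TZVP//B3LYP-D3(BJ)/def2-SVP in the gas phase. Free energy brings a 27.4 kcal/mol barrier in free energy (harmonic, 1 atm) above the separated molecules at ωB97M-V/def2-TZVP//B3LYP-D3(BJ)/def2-SVP in the gas phase. Treating the low modes differently gives a 28.1 kcal/mol barrier in free energy (low modes after Grimme, 1 atm) above the separated molecules at ωB97M-V/def2-TZVP//B3LYP-D3(BJ)/def2-SVP in the gas phase. For the other standard state, the harmonic treatment has a 25.5 kcal/mol barrier in free energy (harmonic, 1 M) above the separated molecules at ωB97M-V/def2-TZVP//B3LYP-D3(BJ)/def2-SVP in the gas phase, and the Grimme treatment has a 26.2 kcal/mol barrier in free energy (low modes after Grimme, 1 M) above the separated molecules at ωB97M-V/def2-TZVP//B3LYP-D3(BJ)/def2-SVP in the gas phase.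

Now where the step leads. The path ends with a -15.5 kcal/mol reaction energy in electronic energy between the minima at the two ends of the path at ωB97M-V/def2-TZVP//B3LYP-D3(BJ)/def2-SVP in the gas phase. It also carries a -10.8 kcal/mol reaction energy in electronic energy between the minima at the two ends of the path at B3LYP-D3(BJ)/def2-SVP in the gas phase. The two sides show a -20.9 kcal/mol reaction energy in electronic energy between the separate, relaxed molecules of the two sides at ωB97M-V/def2-TZVP//B3LYP-D3(BJ)/def2-SVP in the gas phase. The blind forecast of -14.0 kcal/mol for the reaction energy in electronic energy between the separate, relaxed molecules of the two sides at ωB97M-V/def2-TZVP//B3LYP-D3(BJ)/def2-SVP in the gas phase came out 6.9 kcal/mol too high.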